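`COc1cccc([C:2](=[O:9])[SiH3:8])c1>>COc1cccc([C:2][O:9][SiH3:8])c1`

`c1coc([C:2](=[O:9])[SiH3:8])n1>>c1coc([C:2][O:9][SiH3:8])n1`

Read from left to right, both reactions drawn here are of one class: each is a 1,2-shift of silicon from carbon to oxygen in an acylsilane.

The single change between the two structures is the ring on C2: the 3-methoxyphenyl member carries a substituted benzene ring there, the oxazol-2-yl member an oxazole ring. In the 3-methoxyphenyl member the ring is six-membered and all carbon, with a methoxy group on the ring carbon meta to the point of attachment. In the oxazol-2-yl member the ring is five-membered, contains one oxygen and one nitrogen, and is attached through the carbon that stands between these two heteroatoms. Each molecule is an acylsilane: C2 is a carbonyl carbon, double-bonded to O9, and its remaining two bonds go to the ring and to the silyl silicon, Si8. In both reactions the Si8-O9 bond forms, the Si8-C2 bond breaks, and C2-O9 drops to a single bond; the varied ring stands directly on C2, one end of the breaking bond. Silicon keeps its three hydrogens throughout. Each product is a silyloxycarbene: C2 has two bonds, one to the ring and one to O9, and O9 links C2 to Si8.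

The numbers compared are electronic energies in the gas phase; the zero of both barriers is the reactant at its lowest located minimum; no structure is optimised anew for either level: the geometries are those of B3LYP-D3(BJ)/def2-SVP; gaps of 1.0 kcal/mol or less are left uncalled.

At B3LYP-D3(BJ)/def2-SVP one finds a barrier of 36.3 kcal/mol for the 3-methoxyphenyl member and of 39.4 kcal/mol for the oxazol-2-yl member, a gap of 3.1 kcal/mol with the 3-methoxyphenyl member as the lower.

For the 3-methoxyphenyl member the barrier at B3LYP-D3(BJ)/def2-TZVP is 32.6 kcal/mol, for the oxazol-2-yl member it is 35.9 kcal/mol: the 3-methoxyphenyl member has the lower barrier, by 3.3 kcal/mol.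

The change from B3LYP-D3(BJ)/def2-SVP to B3LYP-D3(BJ)/def2-TZVP moves the 3-methoxyphenyl member's barrier by -3.7 kcal/mol and the oxazol-2-yl member's by -3.5 kcal/mol; the gap between the two, counted as the oxazol-2-yl member's barrier less the 3-methoxyphenyl member's, changes from +3.1 kcal/mol to +3.3 kcal/mol, by 0.2 kcal/mol.

Over 98 counted pairs, made of 80 reactions of this class, 3.5 kcal/mol is the median size of a barrier's move and 0.2 kcal/mol that of a gap's; eight of ten gaps move by 0.5 kcal/mol or less; of the 60 pairs whose gap is called at B3LYP-D3(BJ)/def2-SVP, the order at B3LYP-D3(BJ)/def2-TZVP is the same in 57, the reverse in none and too close to call in 3; the count takes in this pair too.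

Where a further pair of the class comes in, take the gap at B3LYP-D3(BJ)/def2-SVP as the estimate of the gap at B3LYP-D3(BJ)/def2-TZVP, usually to within 0.5 kcal/mol; the barriers themselves move at least twice as far: 3.5 kcal/mol in the median against 0.2 kcal/mol; the 0.5 kcal/mol comes from the spread of the gaps' moves and says nothing of the error of either level.

Here the gap moves by 0.2 kcal/mol, which is within the allowance of 0.5 kcal/mol; the pair's order holds: the 3-methoxyphenyl member has the lower barrier at B3LYP-D3(BJ)/def2-SVP and at B3LYP-D3(BJ)/def2-TZVP.

How often such an estimate holds was counted on some computed cases of the class; for further cases it may hold less often.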